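The bonds to be made and broken are read from the atom labels of the reaction as drawn: `CS[C:9](=[S:8])[O:3][C@H:1](CCCOC(C)=O)[CH3:6]>>CS[C:9]([SH:8])=[O:3].CC(=O)OCCC[CH:1]=[CH2:6]`. The step drawn here, read from left to right, is a Chugaev elimination. On the left stands one molecule, `CS[C:9](=[S:8])[O:3][C@@H:1]([CH3:6])CCCOC(C)=O`. Its carbon C9 holds S8 by a double bond, carries a methylthio group and is joined through O3 to C1. C1 is a stereocentre bearing one hydrogen, the methyl carbon C6 and a chain of three methylene groups that ends in an acetate ester. H6 is one of the three hydrogens on C6. On the right stand two molecules. One is `[CH2:6]=[CH:1]CCCOC(C)=O`, an alkene in which C1 and C6 share the double bond at the end of the chain, with C6 now a methylene end. The other is `CS[C:9](=[O:3])[SH:8]`, in which C9 bears O3 by a double bond and S8 is a thiol sulfur holding the former H6. H6 passes from C6 to S8: H6-S8 is the new bond, and H6-C6 breaks. C1-O3 breaks as well. C6-C1 rises to a double bond, O3-C9 rises to a double bond, and C9-S8 drops to a single bond. At the transition state the reacting atoms H6, S8, C9, O3, C1 and C6 form a ring of six atoms. One set of geometries, optimised at B3LYP-D3(BJ)/def2-SVP, serves both levels; each reaction energy is taken between the separate, relaxed molecules of the two sides; electronic energies in the gas phase are used throughout. This step's reaction energy reads 18.2 kcal/mol at M06-2X/def2-TZVP and 17.4 kcal/mol at ωB97M-V/def2-TZVP: the reaction energy shifts by -0.8 kcal/mol. In this class, with 224 steps counted, shifts run from -1.3 kcal/mol to -0.3 kcal/mol in eight cases of ten, with a median of -0.8 kcal/mol; this step is among those counted and lies inside that span. On a further step of the class, take 0.8 kcal/mol off the value at M06-2X/def2-TZVP, and the result estimates that step's reaction energy at ωB97M-V/def2-TZVP, give or take 0.5 kcal/mol, that span's farthest reach from its median; what the margin covers is the shift's spread among the counted steps, not the error of either level; 0.5 kcal/mol of margin on a median of 0.8 kcal/mol is more than half: what carries to a further step is the direction of the shift more than its size. On this step 18.2 kcal/mol less 0.8 kcal/mol gives 17.4 kcal/mol, which is the value computed at ωB97M-V/def2-TZVP to the tenth; without the median shift the two values lie 0.8 kcal/mol apart.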